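`FC1(F)CC(=[S:6])C1.C[C:5](=[O:7])[O:8][OH:9]`

Start with what sits on the reacting atoms. S6 is the sulfur of a thiocarbonyl group. The ring has four carbons, with two methylene groups flanking the thiocarbonyl carbon and two fluorines on the carbon opposite. In the other partner, C5 carries a methyl group, a double bond to O7 and a single bond to O8. O8 is joined to O9, and O9 holds H9.

The reaction as drawn is `FC1(F)CC(=[S:6])C1.C[C:5](=[O:7])[O:8][OH:9]>>FC1(F)CC(=[S:6]=[O:9])C1.C[C:5]([OH:7])=[O:8]`.

As drawn, from left to right, this step is an oxidation of a thiocarbonyl compound at sulfur to a sulfine (a thiocarbonyl oxide) by a peracid.

Two bonds must form, S6-O9 and H9-O7, and two must break, O9-H9 and O9-O8. In the drawing, C5-O7 drops to a single bond and O8-C5 rises to a double bond.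

The forecaster reasoned that S6 would act as a soft, strong nucleophile toward O9. It expected a low barrier from the complex on that account. The forecaster reasoned that O9-O8 would stretch as S6 came in. It expected H9 to stay on O9 at the transition state and to hop to O7 only once the peroxide bond had largely broken. The forecaster concluded that O9-O8 would change before H9-O7. The forecaster argued that a strongly exothermic step with a low barrier should have an early transition state. It inferred that a proton lagging this distinctly would give a path in two stages.

Now to the calculation. Unless the sentence names something else, read every energy as electronic energy at B3LYP-D3(BJ)/def2-SVP in the gas phase and every barrier as measured from the complex of the two partners. The bond orders are of Wiberg's kind, in the IAO basis.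

The atoms to watch are S6, O9 and H9. 5% of the way along the stretch of the path in which the bonds change, the electronic energy at B3LYP-D3(BJ)/def2-SVP in the gas phase lies 9.5 kcal/mol above the complex of the two partners; S6-O9 measures 2.53 Å (bond order 0.09), H9-O7 measures 1.79 Å (0.08), O9-H9 measures 0.99 Å (0.76), O9-O8 measures 1.50 Å (0.88).

Where does the transition state lie? The transition state lies at 43% of the stretch of the path in which the bonds change.

The climb to that point comes out as a barrier that comes to 24.2 kcal/mol in electronic energy above the complex of the two partners at ωB97M-V/def2-TZVP//B3LYP-D3(BJ)/def2-SVP in the gas phase. Next to it stands a barrier that comes to 17.5 kcal/mol in electronic energy above the complex of the two partners at B3LYP-D3(BJ)/def2-SVP in the gas phase. The blind forecast of 12.0 kcal/mol for the barrier in electronic energy above the complex of the two partners at B3LYP-D3(BJ)/def2-SVP in the gas phase lies 5.5 kcal/mol under the calculated value.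

As for the position of that saddle point, the blind forecast that the transition state would be early holds: judged by how far the bond changes have come at the transition state, 29% on average (under 40% early, over 60% late), the transition state is early; the per cent of the stretch says where it lies on the way, which is another measure.

Do the bonds change together or one after the other? The blind forecast that O9-O8 would change before H9-O7 along the path holds: along the path O9-O8 changes before H9-O7. O9-O8 reaches half of its change at 42% of the stretch of the path in which the bonds change, and H9-O7 reaches half of its change at 86% of that stretch. Around H9, along the path H9-O7 and O9-H9 change together.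

The blind forecast that the path would run in two stages does not hold: the path has a single stage.

Back to the bonds at O9 and H9. 51% of the way along the stretch of the path in which the bonds change, the electronic energy at B3LYP-D3(BJ)/def2-SVP in the gas phase lies 17.1 kcal/mol above the complex of the two partners; S6-O9 measures 2.06 Å (bond order 0.56), H9-O7 measures 1.62 Å (0.16), O9-H9 measures 1.01 Å (0.70), O9-O8 measures 1.94 Å (0.39).

The path goes on beyond the point at 51% of that stretch: the energy there is still 58.8 kcal/mol above the minimum at the product end of the path.

The calculation closes with a reaction energy that comes to -41.7 kcal/mol in electronic energy between the minima at the two ends of the path at B3LYP-D3(BJ)/def2-SVP in the gas phase. A basis as small as def2-SVP describes oxidised sulfur poorly. This step's reaction energy is better taken from ωB97M-V/def2-TZVP, which on the same geometries gives -53.3 kcal/mol.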